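In `Clc1ccc([C@@H:5]([CH:1]=[CH2:2])[S:4][C:7]#[N:9])cc1>>Clc1ccc(/[CH:5]=[CH:1]/[CH2:2][N:9]=[C:7]=[S:4])cc1`, C5 of the reactant carries one hydrogen, a para-chlorophenyl ring, the vinyl group built from C1 and C2, and the sulfur atom S4. S4 links C5 to the cyano group, whose carbon is C7 and whose nitrogen is N9, and the reactant is a thiocyanate on a stereogenic benzylic carbon. C1 bears one hydrogen, and C2, the methylene end of the vinyl group, bears two. The six atoms C5, C1, C2, N9, C7 and S4 make up the ring of the transition state. In this step the new bond N9-C2 forms and S4-C5 breaks. C1-C2 drops to a single bond, and C5-C1 rises to a double bond. N9-C7 drops to a double bond, and C7-S4 rises to a double bond. The product is an isothiocyanate: C2 is now a saturated carbon bearing N9, S4 is a terminal atom bound to C7 alone, and C5, with its hydrogen and its aryl ring, is one end of a trans double bond to C1. 35 reactions that we have computed ourselves make up a card (a summary in numbers, counted over reactions of one class) of this reaction's class: each is, as drawn, a [3,3]-sigmatropic rearrangement of an allylic cyanate or thiocyanate to an isocyanate or isothiocyanate; without exception they start from an allyl thiocyanate; for each the path counted is the one that forms the new stereogenic double bond in the (E) form. The setting: electronic energy, ωB97M-V/def2-TZVP//B3LYP-D3(BJ)/def2-SVP, the gas phase; a barrier is measured from the minimum at the reactant end of the path. The barriers on the card centre on a median of 22.8 kcal/mol and, for eight of ten, stay between 22.5 kcal/mol and 25.4 kcal/mol. Tried on its own members, each left out in turn, the median of the others misses the calculated barrier by 1.0 kcal/mol on the mean; 74% of these estimates lie within two kcal/mol. Made without this reaction, the estimate is 22.8 kcal/mol. Calculated, this reaction's barrier is 22.5 kcal/mol. Held against the range that eight in ten of the card's barriers fill, this barrier lies at its lower edge, within 0.1 kcal/mol of that end. The estimate missed by 0.3 kcal/mol, too high; that is smaller than the card's mean error of 1.0 kcal/mol. At the saddle point, the card has N9-C2 between 2.16 Å and 2.25 Å in eight of ten reactions and estimates 2.24 Å; calculated: 2.25 Å; the card has S4-C5 between 2.60 Å and 2.69 Å in eight of ten reactions and estimates 2.65 Å; calculated: 2.69 Å.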